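`CC(C)/[CH:4]=[S+:3]/[O-:2].Clc1cccc([CH:7]=[CH2:9])c1>>CC(C)[C@H:4]1[S:3][O:2][C@@H:7](c2cccc(Cl)c2)[CH2:9]1`

`CC(C)/[CH:4]=[S+:3]/[O-:2].C1CC1[CH:7]=[CH2:9]>>CC(C)[C@@H:4]1[S:3][O:2][C@H:7](C2CC2)[CH2:9]1`

As drawn, from left to right, either reaction is a 1,3-dipolar cycloaddition of a sulfine (a thiocarbonyl oxide) to an alkene.

The 3-chlorophenyl member and the cyclopropyl member start from one and the same sulfine: C4 carries an isopropyl group and a hydrogen and is double-bonded to S3, and S3 is bonded to O2, with a formal plus charge on S3 and a formal minus charge on O2. The other partner in each is an alkene with one substituent, C7 double-bonded to the bare methylene end C9. The bond changes are the same in both members. C4 joins C9 in a new bond, and O2 joins C7 in a new bond, so two bonds form. C4-S3 drops to a single bond and C9-C7 drops to a single bond; no bond breaks outright, and the drawn products carry no formal charges. The one change between the members is the group on C7, and C7 is itself an atom that gains a bond, the one from O2. In the 3-chlorophenyl member that group is a benzene ring joined to C7 through one ring carbon, with a chlorine meta to that carbon. In the cyclopropyl member it is a three-membered carbon ring joined to C7 through one of its carbons. Each product is a saturated five-membered ring running C4, S3, O2, C7, C9 and back to C4, with the isopropyl group on C4 and the member's group on C7.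

Electronic energy and the level B3LYP-D3(BJ)/def2-SVP hold for every barrier here; both members' barriers are counted from the separated molecules; the energies in both media rest on the geometries optimised in the gas phase; two barriers that lie 1.0 kcal/mol or less apart count as too close to call. The members are compared by their endo transition states, and the exo ones are left out.

For the 3-chlorophenyl member the barrier in the gas phase is 3.5 kcal/mol, for the cyclopropyl member it is 8.1 kcal/mol, a gap of 4.6 kcal/mol with the 3-chlorophenyl member as the lower.

In a conductor-like polarizable continuum model of acetonitrile the calculation gives 4.5 kcal/mol for the 3-chlorophenyl member and 10.1 kcal/mol for the cyclopropyl member; the 3-chlorophenyl member's is the lower by 5.6 kcal/mol.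

The change from the gas phase to the conductor-like model of acetonitrile moves the 3-chlorophenyl member's barrier by +1.0 kcal/mol and the cyclopropyl member's by +2.0 kcal/mol; the cyclopropyl member's barrier less the 3-chlorophenyl member's makes a gap of +4.6 kcal/mol before the change and of +5.6 kcal/mol after, a move of 1.0 kcal/mol.

Among 436 counted pairs that 356 reactions of the class form, the median size of a barrier's move is 2.2 kcal/mol, that of a gap's move 0.7 kcal/mol; 1.1 kcal/mol or less holds for eight of ten gaps; where the gap is called in the gas phase, in 297 pairs, the order holds in the conductor-like model of acetonitrile in 252, turns in none and is too close to call in 45; this pair is one of those counted.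

For a further pair of this class, take the gap in the gas phase as the estimate of the gap in the conductor-like model of acetonitrile, usually to within 1.1 kcal/mol; a single barrier is another matter: its median move, 2.2 kcal/mol, is at least twice the gap's, 0.7 kcal/mol; none of these numbers says how accurate the continuum model is.

Here the gap moves by 1.0 kcal/mol and so lies within the 1.1 kcal/mol that eight of ten keep; the order of the two holds, with the 3-chlorophenyl member the lower in the gas phase as in the conductor-like model of acetonitrile.

How often such an estimate holds was counted on some computed cases of the class; for further cases it may hold less often.

A basis as small as def2-SVP describes oxidised sulfur poorly. The gas-phase barriers are better taken from ωB97M-V/def2-TZVP, which on the same geometries gives 15.3 kcal/mol for the 3-chlorophenyl member and 20.1 kcal/mol for the cyclopropyl member.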